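The groups that sit next to each moving part come first in this answer, one molecule at a time, and the outer parts of each structure follow them. The first structure is `c12c[c:4]([c:6]([n:5]n1c(C)cc2C(CC)CC)-[c:2]1[c:3]([CH3:1])cc(C)c([cH:7]1)C)C`, compound P, where C2 of a benzene ring is bonded to C6 of a fused pair of rings. Next to the axis of compound P, C4 bears a methyl group, N5 is bare, C3 bears a methyl group and C7 bears a hydrogen. In the flat form of compound P C3 lines up with N5, and C7 with C4. Further out, the benzene ring carries a neighbouring pair of methyl groups, while the fused pair consists of a pyridazine ring and a pyrrole ring sharing a nitrogen atom, and the pyrrole ring bears a methyl group and a branched pentyl chain. Behind the structures and energies stands a neural network potential, OrbMol v2. The second structure is `c1cc[n:9][c:8](-[n:12]2[c:14](c(C(=O)Nc3ccc4c(n3)cccc4)c[n:13]2)[CH3:11])[c:10]1C`, compound Q, where C8 of a pyridine ring is bonded to the ring nitrogen N12 of a pyrazole ring. Around N12-C8 of compound Q, C10 bears a methyl group, N9 is bare, C14 bears a methyl group and N13 is bare. In the flat form of compound Q C14 lines up with N9, and N13 with C10. Away from the axis, the pyrazole ring carries an amide on the carbon beside C14, and the amide nitrogen leads to a quinoline ring. The third structure is `c1(-c2ccc(cc2)Cn2[c:18]([C:15](O)=O)[c:22](-[n:21]3[c:19](C)cc[c:20]3[CH3:16])[n:17]c2CCC)ccccc1-c1n[nH]nn1`, compound R, where C22 of an imidazole ring is bonded to the nitrogen N21 of a pyrrole ring. Next to the axis of compound R, C18 bears an acyl carbon, N17 is bare, C20 bears a methyl group and C19 bears a methyl group. In the flat form of compound R C20 lines up with N17, and C19 with C18. The acyl carbon C15 belongs to a carboxylic acid, and the imidazole ring also holds a propyl chain and, on its second nitrogen, a benzyl group that runs on to a biphenyl unit ending in a tetrazole ring. Each shows the passage of two linked aromatic rings through one plane. The exam question is this: how do the barriers to that turn rank across the three molecules? The geometries along each path come before the energies. The twist about C2-C6 of compound P reads 0° in the transition state, against about 75° at the start and about 70° at the end. Where C3 of compound P passes N5, the nearest approach is H1···N5 at 2.47 Å. At the saddle point the twist of one ring against the other of compound Q comes to 1°; it is about 50° at the start and about 50° at the end. Where C14 of compound Q passes N9, H11···N9 closes to 2.56 Å in the transition state. The potential stands in for ωB97M-V with def2-TZVPD. At the saddle point the twist of one ring against the other of compound R comes to 1°; it is about 80° at the start and about 65° at the end. On the edge where C20 of compound R faces N17, the closest contact at the saddle point is H16···N17 at 2.54 Å. C18-C15 of compound R turns as well on the way. The zero is the starting form, with gas-phase electronic energy. The calculation gives a barrier of 10.6 kcal/mol for compound P. One starting conformer of each molecule was followed. The end minus the start of compound P comes to 0.1 kcal/mol, and the two count as level. The second path passes through a saddle point 3.8 kcal/mol above the start for compound Q, and the end minus the start of compound Q comes to 0.0 kcal/mol, and the two count as level. The third path demands a climb of 16.9 kcal/mol to the saddle point for compound R, and the end of compound R lies 2.8 kcal/mol above the start. One transition state was computed in each molecule, and others may exist. With all three energies in hand, the ranking can be stated. The barriers rise in the order compound Q, compound P, compound R. One remark completes the answer. These are different molecules, so a gap in barrier need not come from the axis alone.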